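You are looking over the forecaster's shoulder today, so start with what it could see: the two structures, the bonds that change, the level and the medium. What it could not see was any number from the calculation. Here is the reaction as drawn: `CC(C)(c1ccccc1F)[C:6]#[CH:1].Cl[B:3](Cl)[Cl:2]>>CC(C)(c1ccccc1F)/[C:6](=[CH:1]/[B:3](Cl)Cl)[Cl:2]`. As drawn, from left to right, this step is a haloboration of an alkyne, boron and the halogen adding to one side over four centres. Partner A is `[CH:1]#[C:6]C(C)(C)c1ccccc1F`, which bears C1 and C6, and partner B is `Cl[B:3](Cl)[Cl:2]`, which bears Cl2 and B3.

Read the drawing with me. In partner A, C1 is the terminal carbon of the triple bond and carries the hydrogen there, and C6 is the internal carbon. C6 is joined to a quaternary carbon that bears two methyl groups and an ortho-fluorophenyl ring. In partner B, boron holds three chlorines, and Cl2 is the one that moves. On the right-hand side, B3 sits on C1 with its two remaining chlorines, and Cl2 sits on C6. What has to change? Two bonds form, C1-B3 and C6-Cl2, and one breaks, B3-Cl2. C1 and C6 are drawn with a triple bond on the left and a double bond on the right.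

What would you reason from there? The forecaster reasoned that boron would engage the terminal carbon and that this bond making would run ahead of the chlorine transfer. It thought that Cl2 would move over to C6 only once the boron end was well developed. So the forecaster expected C1-B3 fairly advanced at the saddle point and C6-Cl2 still long. The forecaster concluded that one bond mostly formed and the other not would make the transition state central. And the height? The forecaster pictured a start from a complex with boron already coordinated to the triple bond. It argued that the group on C6 should raise the barrier somewhat. It then guessed a figure for the climb from that complex.

Now open the calculation. Its saddle point has a single imaginary frequency of 198i cm-1. Take the carbon-boron bond. The path ends with C1-B3 at 1.54 Å at the product end of the path, and the optimised saddle point has C1-B3 at 1.66 Å at the transition state. The forecast of 1.72 Å for C1-B3 is 0.06 Å longer than the calculated value and counts as a hit.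

What about the chlorine arriving at carbon? The computed saddle point shows C6-Cl2 at 2.51 Å, against C6-Cl2 at 1.75 Å at the product end of the path. The blind forecast of 2.45 Å for C6-Cl2 at the transition state is 0.06 Å shorter than the calculated value and counts as a hit.

The bond that breaks comes next, starting from B3-Cl2 at 1.74 Å at the reactant end of the path and reaching B3-Cl2 at 1.95 Å at the transition state.

How far has each bond come? The charges are IAO charges and the bond orders are of Wiberg's kind, in the IAO basis, at B3LYP-D3(BJ)/def2-SVP. At the saddle point you find a C1-B3 bond order of 0.73 at the transition state, a C6-Cl2 bond order of 0.21 and a B3-Cl2 bond order of 0.79. Turn those into progress. C1-B3 stands at 67% of its change in bond order, and C6-Cl2 stands at 20% of its change in bond order. B3-Cl2 stands at 36% of its change in bond order. On average the three forming and breaking bonds stand at 41% of their change in bond order. And what sort of saddle point is this as a whole? The blind forecast that the transition state would be central holds: this is a central transition state.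

Now watch the atoms move along the imaginary mode: C6-Cl2 makes up 81% of the stretching of the three forming and breaking bonds in the imaginary mode, B3-Cl2 makes up 12% of the stretching of the three forming and breaking bonds in the imaginary mode and C1-B3 makes up 7% of the stretching of the three forming and breaking bonds in the imaginary mode. Where does the electron density go? Partner A has given up 0.40 e of charge at the transition state, and partner B has taken up 0.40 e of charge at the transition state. For the frontier orbitals of the two partners, the gap from the HOMO of partner A to the LUMO of partner B at B3LYP-D3(BJ)/def2-SVP, 5.3 eV, is smaller than the gap from the HOMO of partner B to the LUMO of partner A at B3LYP-D3(BJ)/def2-SVP, 8.0 eV.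

That brings you to the energies. Barriers are counted from the complex of the two partners; unless something else is named they are given in enthalpy, in the gas phase, at ωB97X-D/def2-TZVP//B3LYP-D3(BJ)/def2-SVP. What does it cost to bend the two partners into their saddle-point shapes, and what comes back? The electronic distortion energy of partner B at B3LYP-D3(BJ)/def2-SVP in the gas phase, 30.7 kcal/mol, is larger than that of partner A, 20.5 kcal/mol. Against that stands an electronic interaction energy of -44.6 kcal/mol between the two distorted partners at the transition state at B3LYP-D3(BJ)/def2-SVP in the gas phase. Across the whole step you have a -14.4 kcal/mol reaction energy in enthalpy between the minima at the two ends of the path at ωB97X-D/def2-TZVP//B3LYP-D3(BJ)/def2-SVP in the gas phase.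

So how high is the barrier itself? With the saddle point and the minima on both sides kept as optimised at B3LYP-D3(BJ)/def2-SVP, the barrier in enthalpy above the complex of the two partners in the gas phase comes to 12.7 kcal/mol at B3LYP-D3(BJ)/def2-SVP, 13.7 kcal/mol at B3LYP-D3(BJ)/def2-TZVP, 10.0 kcal/mol at PBE0-D3(BJ)/def2-TZVP, 14.4 kcal/mol at ωB97X-D/6-311+G(d,p) and 15.3 kcal/mol at ωB97X-D/def2-TZVP. The blind forecast of 13.0 kcal/mol for the barrier in enthalpy above the complex of the two partners at ωB97X-D/def2-TZVP//B3LYP-D3(BJ)/def2-SVP in the gas phase lies 2.3 kcal/mol under the calculated value.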